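`Fc1ccc([C:9]#[N+:8][O-:5])cc1.C[C:7]#[CH:3]>>C[c:7]1[o:5][n:8][c:9](-c2ccc(F)cc2)[cH:3]1`

`Fc1ccc([C:9]#[N+:8][O-:5])cc1.FC(F)(F)[C:7]#[CH:3]>>Fc1ccc(-[c:9]2[n:8][o:5][c:7](C(F)(F)F)[cH:3]2)cc1`

One class holds both reactions shown: taken from left to right as drawn, either one is a 1,3-dipolar cycloaddition of a nitrile oxide to an alkyne.

The methyl member and the trifluoromethyl member have one molecule in common on the left-hand side, the nitrile oxide: a fluorophenyl group on C9, a triple bond C9-N8, and O5 on N8, with a formal positive charge on N8 and a formal negative charge on O5. Its partner in each case is a terminal alkyne, with hydrogen on C3 and a triple bond C3-C7. The right-hand side of each reaction holds a single molecule, an isoxazole, whose five-membered ring runs through C7, O5, N8, C9 and C3. Two bonds form, the same two in both members: C9-C3 and O5-C7. The triple bonds C9-N8 and C3-C7 are lost, and each of these atom pairs stands on the right-hand side as a bond of the ring. The formal charges on N8 and O5 are gone as well. The one group that is changed stands on C7: a methyl group in the methyl member, a trifluoromethyl group in the trifluoromethyl member. It therefore sits directly on an atom whose bonds change. On the left-hand side the group is bonded to the alkyne carbon C7, the triple-bonded neighbour of C3; on the right-hand side it is bonded to the ring atom C7, between O5 and C3.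

The four numbers rest on the structures optimised in the gas phase; what is compared throughout is the electronic reaction energy at B3LYP-D3(BJ)/def2-SVP; for both members the reaction energy is taken between the separate, relaxed molecules of the two sides, right-hand side less left-hand side; lower means further towards the negative; at 1.0 kcal/mol or less apart, two reaction energies are too close to call. The reaction energies in the gas phase are -82.0 kcal/mol (the methyl member) and -83.4 kcal/mol (the trifluoromethyl member): a difference of 1.4 kcal/mol, and the trifluoromethyl member lies lower. Taken in a conductor-like polarizable continuum model of toluene, the reaction energy is -81.0 kcal/mol in the methyl member's case and -82.2 kcal/mol in the trifluoromethyl member's; the two differ by 1.2 kcal/mol, with the trifluoromethyl member the lower. Subtracting the methyl member's reaction energy from the trifluoromethyl member's gives the energy of a formal exchange: the trifluoromethyl member's reaction forwards, the methyl member's backwards. On going from the gas phase to the conductor-like model of toluene the reaction energy of the methyl member shifts by +1.0 kcal/mol, the one of the trifluoromethyl member by +1.2 kcal/mol; the difference between the two changes by 0.2 kcal/mol, from -1.4 kcal/mol to -1.2 kcal/mol. From 82 reactions of this class 101 pairs were formed and counted: a reaction energy shifts by 1.2 kcal/mol in the median, a difference by 0.2 kcal/mol (sizes only); eight in ten differences change by 0.5 kcal/mol at most; of 61 pairs with a lower member in the gas phase, that member is still the lower in the conductor-like model of toluene in 58, the other one in none, and the call is too close in 3; this pair was itself counted. For a pair of the class that was not counted, estimate the difference in the conductor-like model of toluene by the one in the gas phase; eight times out of ten the two lie within 0.5 kcal/mol; the ranking is kept in 58 of 61 ranked pairs; one reaction energy alone shifts by 1.2 kcal/mol in the median, at least double the 0.2 kcal/mol of a difference; agreement between the two settings is counted; the accuracy of the continuum model is a separate matter. Carried over unchanged, this pair's difference would be off by 0.2 kcal/mol, within the 0.5 kcal/mol allowed; the ranking is the same both times: the trifluoromethyl member lies lower in the gas phase and in the conductor-like model of toluene.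

How often such an estimate holds was counted on some computed cases of the class; for further cases it may hold less often.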